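One starting structure, `CO[C:2](=[CH2:5])[O:4][CH2:8][C:6](c1ccoc1)=[CH2:1]`, enters both paths, and both end at `C=C(CCC(=O)OC)c1ccoc1`; the change in full is `CO[C:2](=[CH2:5])[O:4][CH2:8][C:6](c1ccoc1)=[CH2:1]>>CO[C:2]([CH2:5][CH2:1][C:6](c1ccoc1)=[CH2:8])=[O:4]`. The bonds are the same on the two paths, and the paths go by the names boat and chair. In the reactant, C2 carries the methoxy group, a double bond to the methylene carbon C5 and a single bond to O4. O4 is joined to C8, C8 is joined to C6, and C6 bears the furan ring and a double bond to the methylene carbon C1. The two methylene ends, C5 and C1, are the atoms that meet. C5-C1 forms and O4-C8 breaks. C2-O4 rises to a double bond, and C8-C6 rises to a double bond. C5-C2 drops to a single bond, and C6-C1 drops to a single bond. In the product, C2 and O4 belong to the ester group, a chain of C5 and C1 links C2 to C6, and C8 is the methylene end of the new double bond at C6. The methoxy group and the furan ring stay attached throughout, with none of their bonds among those that change.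

At the transition state the reacting atoms form a ring of six atoms, a boat on one path and a chair on the other. How long are the forming and the breaking bond at each of these saddle points? How far has each bond come, and how high is each barrier? For the progress of each bond, bond orders are Wiberg bond orders in the IAO basis, at B3LYP-D3(BJ)/def2-SVP.

The boat path reaches its saddle point with C5-C1 at 2.49 Å and O4-C8 at 1.84 Å at the boat transition state. There, C5-C1 has covered 26% of the way to its product bond order, and O4-C8 has covered 47% of the way to its product bond order. Which of these two bonds has come further on this path? At the boat transition state, O4-C8 is further along than C5-C1. The chair path reaches its saddle point with C5-C1 at 2.38 Å and O4-C8 at 1.80 Å at the chair transition state. There, C5-C1 has covered 29% of the way to its product bond order, and O4-C8 has covered 42% of the way to its product bond order. Where do these saddle points stand along the reaction? The transition state is early in both paths.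

The energies come next, and what follows is electronic energy at ωB97M-V/def2-TZVP on geometries from B3LYP-D3(BJ)/def2-SVP in the gas phase wherever nothing else is named, with each barrier counted from the reactant at its lowest located minimum. How high is the barrier on each path? From the boat path to the chair path the barrier in electronic energy above the reactant at its lowest located minimum at ωB97M-V/def2-TZVP//B3LYP-D3(BJ)/def2-SVP in the gas phase goes down by 2.4 kcal/mol, from 27.5 kcal/mol to 25.1 kcal/mol. The chair path is favoured over the boat path, of the paths computed. The two paths share their reactant and their product, and the overall change is the next question. The reaction energy in electronic energy between the separate, relaxed molecules of the two sides at ωB97M-V/def2-TZVP//B3LYP-D3(BJ)/def2-SVP in the gas phase on the boat path, -36.8 kcal/mol, and that on the chair path, -36.8 kcal/mol, are about the same. A second set of energies comes from the method of the geometries: the barrier in electronic energy above the reactant at its lowest located minimum at B3LYP-D3(BJ)/def2-SVP in the gas phase on the chair path, 20.9 kcal/mol, is lower than that on the boat path, 22.3 kcal/mol.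

Which distances differ between the two saddle points? C5-C1 at the boat transition state, 2.49 Å, is longer than that bond at the chair transition state, 2.38 Å, and O4-C8 at the boat transition state, 1.84 Å, is longer than that bond at the chair transition state, 1.80 Å. The bond orders add one further comparison: the share of its change in bond order that C5-C1 has made at the boat transition state, 26%, and that at the chair transition state, 29%, are about the same. Does the C5-C1 distance at the transition state go along with the barrier here?

In this pair the lower barrier in electronic energy above the reactant at its lowest located minimum at ωB97M-V/def2-TZVP//B3LYP-D3(BJ)/def2-SVP in the gas phase goes with the shorter C5-C1 distance at the transition state.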